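Frontier orbitals open the analysis of this pair: partner A is `O=[C:2]=[C:7](Cl)Cl`, which bears C2 and C7, and partner B is `CCC[C:9]#[C:6]C(F)(F)F`, which bears C6 and C9. The calculation places the HOMO of partner A at -6.5 eV at B3LYP-D3(BJ)/def2-SVP and the LUMO of partner A at -2.6 eV at B3LYP-D3(BJ)/def2-SVP. For the other partner it places the HOMO of partner B at -8.1 eV at B3LYP-D3(BJ)/def2-SVP and the LUMO of partner B at 0.0 eV at B3LYP-D3(BJ)/def2-SVP. Which pairing of filled and empty orbital lies closer? The gap from the HOMO of partner B to the LUMO of partner A at B3LYP-D3(BJ)/def2-SVP, 5.5 eV, is smaller than the gap from the HOMO of partner A to the LUMO of partner B at B3LYP-D3(BJ)/def2-SVP, 6.5 eV.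

What has to happen to the atoms? The step as drawn is `O=[C:2]=[C:7](Cl)Cl.CCC[C:9]#[C:6]C(F)(F)F>>CCC[C:9]1=[C:6](C(F)(F)F)[C:2](=O)[C:7]1(Cl)Cl`. The step drawn here, read from left to right, is a [2+2] cycloaddition of a ketene with an alkyne to a cyclobutenone.

C2 carries the oxygen and C7 carries the two chlorine atoms. On the alkyne, C9 bears the propyl chain and C6 bears the trifluoromethyl group. Two bonds form, C7-C9 and C2-C6, while C7-C2 drops to a single bond and C6-C9 drops to a double bond. The product holds a four-membered ring.

By bond order is meant the Wiberg bond order in the IAO basis, by charge the IAO charge, at B3LYP-D3(BJ)/def2-SVP. Do the two new bonds grow at one pace, or has one of them come further by the transition state? The optimised structure has lengths of 2.93 Å for C7-C9 and 1.88 Å for C2-C6 at the transition state. C2-C6 is further along than C7-C9 at the transition state. C7-C9 has covered 8% of the way to its product bond order at the transition state, while C2-C6 has covered 40% of the way to its product bond order.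

Where on the path does this point lie? On average the two forming bonds stand at 24% of their change in bond order, and the transition state is early.

Which way has charge moved between the partners? Partner B has given up 0.24 e of charge at the transition state, and partner A has taken up 0.24 e of charge at the transition state.

For the energies, the level is ωB97M-V/def2-TZVP//B3LYP-D3(BJ)/def2-SVP in the gas phase, the energies are given in free energy (low modes after Grimme, 1 atm) and a barrier is counted from the complex of the two partners, unless something else is named. How high is the climb? The calculation gives a barrier of 20.5 kcal/mol in free energy (low modes after Grimme, 1 atm) above the complex of the two partners at ωB97M-V/def2-TZVP//B3LYP-D3(BJ)/def2-SVP in the gas phase.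

What does it cost, in electronic energy, to bend each partner into shape? The 19.8 kcal/mol of electronic energy to distort partner A, the 5.3 kcal/mol of electronic energy to distort partner B and the electronic interaction energy of -16.5 kcal/mol between them add up to the barrier of 8.6 kcal/mol in electronic energy above the separated molecules at B3LYP-D3(BJ)/def2-SVP in the gas phase.

Where does the step end? Next comes a reaction energy that comes to -48.8 kcal/mol in free energy (low modes after Grimme, 1 atm) between the minima at the two ends of the path at ωB97M-V/def2-TZVP//B3LYP-D3(BJ)/def2-SVP in the gas phase.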